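What is the barrier of the step `c1cc(/[N:9]=[CH:6]/[CH:7]=[N+:5]=[N-:3])co1>>c1cc(-[n:9]2[n:3][n:5][cH:7][cH:6]2)co1`, and what does its transition state look like?

Looking at the open chain, the forecaster reasoned that the lone pair on N9 would attack the terminal diazo nitrogen N3. It reasoned that the five chain atoms N9, C6, C7, N5 and N3 would hold six pi electrons between them.

The step drawn here, read from left to right, is a ring closure of an alpha-diazoimine to a 1,2,3-triazole.

As drawn, N9 carries the furan ring and is double-bonded to C6. C6 is bonded to C7, and C7 carries the diazo unit, with the positive formal charge on N5 and the negative one on N3. In the product N9 is bonded to N3, so a five-membered ring closes from N9, C6, C7, N5 and N3, and the furan ring stays on N9. The new bond is N9-N3. Written with localised double bonds in the ring, C6-C7 rises to a double bond, and N9-C6 and C7-N5 each drop to a single bond. The drawn product carries no formal charges.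

The forecaster reasoned that the imine as drawn would already hold the lone pair of N9 toward the diazo arm. It thought closure would need only a rotation about the C6-C7 single bond, and it judged that rotation cheap. The furan ring was thought to raise the nucleophilicity of N9 and to help the closure. The forecaster argued that conjugation of C7 with the imine would make N3 a ready acceptor. The forecaster concluded that all of this should keep the barrier down. The forecaster judged that the geometry of the transition state should stay balanced between the open and closed forms. It expected the forming N9-N3 distance to lie midway between the open-chain separation and the final ring bond, and it expected a central transition state.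

Energies are given in free energy (low modes after Grimme, 1 M) at PBE0-D3(BJ)/def2-TZVP//B3LYP-D3(BJ)/def2-SVP in the gas phase, unless something else is named, and a barrier is counted from the minimum at the reactant end of the path. The calculation locates the transition state with a single imaginary frequency of 167i cm-1, and the path runs in one stage. The step has a barrier of 9.7 kcal/mol in free energy (low modes after Grimme, 1 M) above the minimum at the reactant end of the path at PBE0-D3(BJ)/def2-TZVP//B3LYP-D3(BJ)/def2-SVP in the gas phase. The blind forecast of 16.0 kcal/mol for the barrier in free energy (low modes after Grimme, 1 M) above the minimum at the reactant end of the path at PBE0-D3(BJ)/def2-TZVP//B3LYP-D3(BJ)/def2-SVP in the gas phase was 6.3 kcal/mol too high. Next comes a -18.3 kcal/mol reaction energy in free energy (low modes after Grimme, 1 M) between the minima at the two ends of the path at PBE0-D3(BJ)/def2-TZVP//B3LYP-D3(BJ)/def2-SVP in the gas phase.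

Now the forming bond. The optimised structure has an N9-N3 distance of 2.22 Å at the transition state. The forecast of 2.05 Å for N9-N3 was 0.17 Å too short. The closed ring has an N9-N3 distance of 1.35 Å at the product end of the path.

By bond order is meant the Wiberg bond order in the IAO basis, by charge the IAO charge, at B3LYP-D3(BJ)/def2-SVP. For the atoms of the new bond, the calculation sets a charge of -0.30 e on N9 at the reactant end of the path beside a charge of -0.24 e on N9 at the transition state. The partner atom has a charge of -0.08 e on N3 at the reactant end of the path beside a charge of -0.04 e on N3 at the transition state. The new bond shows a bond order of 0.34 for N9-N3, and N9-N3 has covered 24% of the way to its product bond order. Around it the chain shows a bond order of 1.24 for C6-C7, a bond order of 1.63 for N9-C6 and a bond order of 2.20 for N5-N3. The blind forecast that the transition state would be central does not hold: this is an early transition state.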